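`C1CC[C:9](=[CH2:7])[C:1](=[CH2:2])C1.CC(=O)[C:8]#[CH:4]`

Which number do I quote as the barrier of this reaction?

Start with the ring of six atoms in which the bonds change, C2, C1, C9, C7, C8 and C4, in the reaction `C1CC[C:9](=[CH2:7])[C:1](=[CH2:2])C1.CC(=O)[C:8]#[CH:4]>>CC(=O)[C:8]1=[CH:4][CH2:2][C:1]2=[C:9](CCCC2)[CH2:7]1`. C2 and C7 are the methylene ends of the two double bonds on the carbocycle, and C1 and C9 are the neighbouring ring carbons that carry them. On the alkyne, C8 bears the acetyl group and C4 bears a hydrogen. Two bonds form, C2-C4 and C7-C8. C2-C1 drops to a single bond, C9-C7 drops to a single bond, and C1-C9 rises to a double bond. C4-C8, a triple bond as drawn, is a double bond in the product.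

As drawn, from left to right, this step is a Diels-Alder reaction with an alkyne as the dienophile. Turning an acyl group about its bond to the alkyne carbon can give more than one saddle point, and only one of them is given here, so its barrier is not shown to be the lowest; in a check of twelve reactions of ester and ketone alkynes (b3lyp-d3bj with def2-svp, three starts each, one group turned) two or three were found, the next about as high as the lowest on ten.

Now the questions. How high is the saddle point above the two molecules? How far does that number move with the kind of energy, with the method, and with the surrounding medium?

We need a convention to begin: the level is ωB97M-V/def2-TZVP//B3LYP-D3(BJ)/def2-SVP in the gas phase, the energies are given in electronic energy and a barrier is counted from the separated molecules, unless something else is named. On that footing, the saddle point has a barrier of 17.9 kcal/mol in electronic energy above the separated molecules at ωB97M-V/def2-TZVP//B3LYP-D3(BJ)/def2-SVP in the gas phase.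

Now go from one kind of energy to the next. Zero-point energy is the vibrational energy that a molecule retains even in its lowest vibrational state. Including it gives a barrier of 18.8 kcal/mol in electronic energy with zero-point energy above the separated molecules at ωB97M-V/def2-TZVP//B3LYP-D3(BJ)/def2-SVP in the gas phase. Enthalpy comes next, with a barrier of 18.5 kcal/mol in enthalpy above the separated molecules at ωB97M-V/def2-TZVP//B3LYP-D3(BJ)/def2-SVP in the gas phase. Free energy then brings a barrier of 30.4 kcal/mol in free energy (harmonic, 1 atm) above the separated molecules at ωB97M-V/def2-TZVP//B3LYP-D3(BJ)/def2-SVP in the gas phase. The treatment of low modes comes after that, with a barrier of 31.6 kcal/mol in free energy (low modes after Grimme, 1 atm) above the separated molecules at ωB97M-V/def2-TZVP//B3LYP-D3(BJ)/def2-SVP in the gas phase. Changing the standard state leads to a barrier of 28.5 kcal/mol in free energy (harmonic, 1 M) above the separated molecules at ωB97M-V/def2-TZVP//B3LYP-D3(BJ)/def2-SVP in the gas phase, and with the low modes treated as before to a barrier of 29.8 kcal/mol in free energy (low modes after Grimme, 1 M) above the separated molecules at ωB97M-V/def2-TZVP//B3LYP-D3(BJ)/def2-SVP in the gas phase.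

The same steps can be taken at the method used for the geometries. At B3LYP-D3(BJ)/def2-SVP in the gas phase, electronic energy with zero-point energy in place of electronic energy moves the barrier, counted from the separated molecules, by 0.9 kcal/mol: the two values count as about the same. At B3LYP-D3(BJ)/def2-SVP in the gas phase, free energy (harmonic, 1 M) in place of electronic energy raises the barrier, counted from the separated molecules, by 10.6 kcal/mol.

Next, hold the geometries fixed and change the method: on the geometries optimised at B3LYP-D3(BJ)/def2-SVP, the saddle point's and those of the minima on both sides, the barrier in electronic energy above the separated molecules in the gas phase comes to 10.3 kcal/mol at B3LYP-D3(BJ)/def2-SVP, 18.2 kcal/mol at B3LYP/6-31G(d), 17.4 kcal/mol at M06-2X/def2-TZVP, 17.2 kcal/mol at ωB97X-D/6-311+G(d,p) and 17.9 kcal/mol at ωB97M-V/def2-TZVP. How far does each one stand from the method of the geometries? For the first, set against B3LYP-D3(BJ)/def2-SVP, B3LYP/6-31G(d)//B3LYP-D3(BJ)/def2-SVP raises the barrier, counted from the separated molecules, by 7.9 kcal/mol; both barriers are in electronic energy in the gas phase. For the second, set against B3LYP-D3(BJ)/def2-SVP, M06-2X/def2-TZVP//B3LYP-D3(BJ)/def2-SVP raises the barrier, counted from the separated molecules, by 7.1 kcal/mol; both barriers are in electronic energy in the gas phase. For the third, set against B3LYP-D3(BJ)/def2-SVP, ωB97X-D/6-311+G(d,p)//B3LYP-D3(BJ)/def2-SVP raises the barrier, counted from the separated molecules, by 6.9 kcal/mol; both barriers are in electronic energy in the gas phase.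

The medium comes last, with two continuum models for each of two solvents. For the first solvent, at B3LYP-D3(BJ)/def2-SVP, in electronic energy, a conductor-like polarizable continuum model of acetonitrile in place of the gas phase moves the barrier, counted from the separated molecules, by 0.2 kcal/mol: the two values count as about the same, and at B3LYP-D3(BJ)/def2-SVP, in electronic energy, the SMD (solvation model based on density) continuum model of acetonitrile in place of the gas phase moves the barrier, counted from the separated molecules, by 0.4 kcal/mol: the two values count as about the same. For the second, at B3LYP-D3(BJ)/def2-SVP, in electronic energy, a conductor-like polarizable continuum model of toluene in place of the gas phase moves the barrier, counted from the separated molecules, by 0.0 kcal/mol: the two values count as about the same, and at B3LYP-D3(BJ)/def2-SVP, in electronic energy, the SMD (solvation model based on density) continuum model of toluene in place of the gas phase moves the barrier, counted from the separated molecules, by 0.0 kcal/mol: the two values count as about the same.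

Where does the step lead once the ring has closed?

The step ends with a reaction energy that comes to -64.9 kcal/mol in electronic energy between the minima at the two ends of the path at ωB97M-V/def2-TZVP//B3LYP-D3(BJ)/def2-SVP in the gas phase.

The geometries' method has a reaction energy that comes to -66.7 kcal/mol in electronic energy between the minima at the two ends of the path at B3LYP-D3(BJ)/def2-SVP in the gas phase.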